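The forecaster could see the drawn structures, the bonds that change and what was asked; it could see no number of the calculation. As drawn, from left to right, this step is a [2+2] cycloreversion of a beta-lactam to an alkene and an isocyanate. The reactant `CCC[N:6]1[CH2:4][CH2:7][C:1]1=O` is drawn with a four-membered ring that carries a carbonyl oxygen and a propyl group. The ring atoms are N6, C4, C7 and C1; C1 bears the oxygen and N6 bears the propyl group. C7-C1 and C4-N6 break, N6 and C1 stay joined in the isocyanate `CCCN=C=O`, and C4 and C7 stay joined in the alkene `C=C`.

The forecaster reasoned that two ring bonds would have to give way with only late pi-bond formation as compensation. It expected the amide link to be hard to disrupt as well, which should add to the barrier. Stretching C7-C1 should let the carbonyl carbon take on the linear, cumulated character of the isocyanate. The forecaster argued that conjugation at the nitrogen and its electronegativity would reinforce C4-N6, but it was mistaken about the conjugation, which reinforces N6-C1 and does not extend to the saturated C4. It concluded that C7-C1 would be strongly stretched at the saddle point and that C4-N6 would be only partly stretched. The forecaster judged the step to be roughly thermoneutral to mildly endothermic. It concluded that the transition state would be central.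

The level is ωB97M-V/def2-TZVP//B3LYP-D3(BJ)/def2-SVP in the gas phase and the energies are given in electronic energy with zero-point energy, unless something else is named; a barrier is counted from the reactant at its lowest located minimum. For the step as drawn, the calculation gives a barrier of 57.6 kcal/mol in electronic energy with zero-point energy above the reactant at its lowest located minimum at ωB97M-V/def2-TZVP//B3LYP-D3(BJ)/def2-SVP in the gas phase. The blind forecast of 60.0 kcal/mol for the barrier in electronic energy with zero-point energy above the reactant at its lowest located minimum at ωB97M-V/def2-TZVP//B3LYP-D3(BJ)/def2-SVP in the gas phase came out 2.4 kcal/mol too high. The overall balance of the step comes to a reaction energy of 14.4 kcal/mol in electronic energy with zero-point energy between the separate, relaxed molecules of the two sides at ωB97M-V/def2-TZVP//B3LYP-D3(BJ)/def2-SVP in the gas phase. At this level and on this measure, the step is more endothermic than the forecaster judged.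

Next come the lengths of the two breaking bonds. The optimised reactant has C7-C1 measuring 1.54 Å at the reactant end of the path, and the saddle point has C7-C1 measuring 1.94 Å at the transition state. The forecast of 2.25 Å for C7-C1 came out 0.31 Å too long. The second ring bond appears as C4-N6 measuring 1.46 Å at the reactant end of the path, and the saddle point has C4-N6 measuring 2.22 Å at the transition state. The forecast of 1.95 Å for C4-N6 came out 0.27 Å too short.

Charges are IAO charges and bond orders are Wiberg bond orders in the IAO basis, at B3LYP-D3(BJ)/def2-SVP. The charges on the two atoms that stay joined in the isocyanate come next. The analysis places -0.19 e on N6 at the reactant end of the path and -0.42 e on N6 at the transition state. It also places 0.42 e on C1 at the reactant end of the path and 0.47 e on C1 at the transition state. The saddle-point structure shows C7-C1 with a bond order of 0.42 and C4-N6 with a bond order of 0.24. Alongside them stand C7-C4 with a bond order of 1.43 and N6-C1 with a bond order of 1.57.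

How far the breaking bonds have come at the saddle point is the last question. C7-C1 has covered 55% of the way to its product bond order, and C4-N6 has covered 76% of the way to its product bond order. The two breaking bonds have made 66% of their change in bond order on average. The path runs in one stage, with a synchronicity of 0.84 at the transition state. The blind forecast that the transition state would be central does not hold: the saddle point is late.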